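The question is how high the barrier of the step `O=[c:2]1[o:1][n:8][c:9](-[c:7]2ccccc2F)[o:6]1>>O=[C:2]=[O:1].Fc1cccc[c:7]1[N:8]=[C:9]=[O:6]` is and what its transition state looks like. The forecaster had the structures, the bonds that change, the level and the medium; it had no number from the calculation. The step drawn here, read from left to right, is a loss of carbon dioxide from a dioxazolone to an isocyanate (the Lossen type).

The ring of the reactant has five atoms: C2, O1, N8, C9 and O6. N8 sits between O1 and C9, O1 is also bonded to C2, and O6 is bonded to both C2 and C9. C2 carries a carbonyl oxygen outside the ring. C9 carries the aryl ring through C7, with a fluorine on the carbon next to C7. C7-N8 forms, while C7-C9, N8-O1 and C2-O6 break. The products are carbon dioxide, `O=[C:2]=[O:1]`, which holds C2 and O1, and the isocyanate `[O:6]=[C:9]=[N:8][c:7]1ccccc1F`, which holds N8, C9 and O6.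

The forecaster reasoned that the ring carbonyl between two oxygens would be predisposed to become carbon dioxide. It expected the transition state to be organized mainly by the ring opening. The forecaster reasoned that the electron deficiency developing at nitrogen would drive the aryl shift, so that the shift would lag behind the ring opening. At the transition state C7-C9 should be stretched but unbroken, and C7-N8 should be only beginning to form, with C7 bridging C9 and N8. The forecaster reasoned that the ipso carbon could bridge these two atoms through its pi system, and it judged that the ortho fluorine would slow the migration only a little. The forecaster assumed that a ring with a weak nitrogen-oxygen bond would need heating well above room temperature, and it inferred its barrier from that. The forecaster concluded that the transition state would sit roughly midway along the path, with the ring opening advanced and the migration incomplete.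

Now the calculation. The level is ωB97M-V/def2-TZVP//B3LYP-D3(BJ)/def2-SVP in the gas phase and the energies are given in free energy (harmonic, 1 M), unless something else is named; a barrier is counted from the reactant at its lowest located minimum. Across the step it has a reaction energy of -52.7 kcal/mol in free energy (harmonic, 1 M) between the separate, relaxed molecules of the two sides at ωB97M-V/def2-TZVP//B3LYP-D3(BJ)/def2-SVP in the gas phase. Keeping the structures of the saddle point and of the minima on both sides as B3LYP-D3(BJ)/def2-SVP gave them, the barrier in free energy (harmonic, 1 M) above the reactant at its lowest located minimum in the gas phase is 36.1 kcal/mol at B3LYP-D3(BJ)/def2-SVP, 35.8 kcal/mol at B3LYP/6-31G(d), 47.1 kcal/mol at M06-2X/6-31G(d), 42.9 kcal/mol at ωB97X-D/def2-SVP and 38.9 kcal/mol at ωB97M-V/def2-TZVP. The blind forecast of 31.0 kcal/mol for the barrier in free energy (harmonic, 1 M) above the reactant at its lowest located minimum at ωB97M-V/def2-TZVP//B3LYP-D3(BJ)/def2-SVP in the gas phase lies 7.9 kcal/mol under the calculated value.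

Take the new bond at nitrogen. The isocyanate carries C7-N8 measuring 1.39 Å at the product end of the path, and the transition state has C7-N8 measuring 2.13 Å at the transition state. The forecast of 2.05 Å for C7-N8 is 0.08 Å shorter than the calculated value and counts as a hit.

The bond that the aryl ring leaves starts from C7-C9 measuring 1.46 Å at the reactant end of the path, and the optimised transition state has C7-C9 measuring 1.52 Å at the transition state. The forecast of 1.78 Å for C7-C9 is 0.26 Å longer than the calculated value.

The ring of the reactant has N8-O1 measuring 1.40 Å at the reactant end of the path and C2-O6 measuring 1.38 Å. The same two bonds appear in the transition state as N8-O1 measuring 1.92 Å at the transition state and C2-O6 measuring 2.10 Å.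

Bond orders and charges come next. By bond order is meant the Wiberg bond order in the IAO basis, by charge the IAO charge, at B3LYP-D3(BJ)/def2-SVP. Around C7 the transition state has C7-N8 with a bond order of 0.18 at the transition state and C7-C9 with a bond order of 0.85. The other two breaking bonds show N8-O1 with a bond order of 0.36 and C2-O6 with a bond order of 0.21. Next come C9-O6 with a bond order of 1.50 and O1-C2 with a bond order of 1.66. For the oxygen that stays with C9, the reactant has O6 with a charge of -0.29 e at the reactant end of the path, and the transition state has O6 with a charge of -0.46 e at the transition state. For the oxygen that leaves with C2, the reactant has O1 with a charge of -0.21 e at the reactant end of the path, and the transition state has O1 with a charge of -0.30 e at the transition state.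

What remains is the look of the transition state. The path runs in one stage. C7-N8 has made 16% of its change in bond order at the transition state, and C7-C9 has made 21% of its change in bond order. N8-O1 has made 64% of its change in bond order, and C2-O6 has made 78% of its change in bond order. The four forming and breaking bonds have made 45% of their change in bond order on average, with a synchronicity of 0.60 at the transition state. The blind forecast that the transition state would be central holds: the transition state is central.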